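Across `CC[c:7]1o[cH:5][cH:8][cH:4]1.FC(F)[CH:6]=[O:3]>>CC[C@@:7]12O[C@@H:5]([CH:8]=[CH:4]1)[C@H:6](C(F)F)[O:3]2` we have two bonds to make, C5-C6 and C7-O3. Let us read the partners off the board. C5 and C7 are the two ring carbons flanking the ring oxygen, and C7 carries the ethyl group. C6 is the aldehyde carbon, carrying the difluoromethyl group, and O3 is its oxygen. Nothing is drawn as breaking outright, but the drawing does ask for changes of bond type. C6-O3 drops to a single bond. C4-C7 and C5-C8 each drop to a single bond, and C8-C4 rises to a double bond. In the product, C5 and C7 are joined by the old ring oxygen, by C8 and C4, and by C6 and O3.

As drawn, from left to right, this step is a hetero-Diels-Alder reaction of a diene with a heterodienophile.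

In the calculation, the reacting atoms at the saddle point form a ring of six atoms, and the arrangement is exo, with the difluoromethyl group as the reference group. That structure and the minima on both sides are optimised at B3LYP-D3(BJ)/def2-SVP, and every other level is a single point on those same geometries.

Two questions stand open. How high is this saddle point, and where does the product lie? And what becomes of those two numbers from level to level?

We need a convention for the energies: here the level is B3LYP-D3(BJ)/def2-SVP in the gas phase, energies are told in electronic energy and a barrier is measured from the separated molecules, save where something else is named. The geometry's own level gives a barrier of 12.1 kcal/mol at B3LYP-D3(BJ)/def2-SVP in the gas phase, in electronic energy, above the separated molecules. For the product side we have a reaction energy of -4.6 kcal/mol at B3LYP-D3(BJ)/def2-SVP in the gas phase, in electronic energy, between the separate, relaxed molecules of the two sides.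

Now we keep the structures, and the saddle point comes out with a barrier of 8.5 kcal/mol at PBE0-D3(BJ)/def2-SVP//B3LYP-D3(BJ)/def2-SVP in the gas phase, in electronic energy, above the separated molecules. The two sides are separated by a reaction energy of -12.5 kcal/mol at PBE0-D3(BJ)/def2-SVP//B3LYP-D3(BJ)/def2-SVP in the gas phase, in electronic energy, between the separate, relaxed molecules of the two sides. What is the shift at the saddle point? Going from B3LYP-D3(BJ)/def2-SVP to PBE0-D3(BJ)/def2-SVP//B3LYP-D3(BJ)/def2-SVP, in electronic energy in the gas phase, lowers the barrier, counted from the separated molecules, by 3.6 kcal/mol.

The same structures serve once more, and here the saddle point has a barrier of 14.3 kcal/mol at ωB97M-V/def2-TZVP//B3LYP-D3(BJ)/def2-SVP in the gas phase, in electronic energy, above the separated molecules. Between the two sides stands a reaction energy of -8.3 kcal/mol at ωB97M-V/def2-TZVP//B3LYP-D3(BJ)/def2-SVP in the gas phase, in electronic energy, between the separate, relaxed molecules of the two sides. And the shift at the saddle point? Going from B3LYP-D3(BJ)/def2-SVP to ωB97M-V/def2-TZVP//B3LYP-D3(BJ)/def2-SVP, in electronic energy in the gas phase, raises the barrier, counted from the separated molecules, by 2.2 kcal/mol.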